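Look at the groups in `C[N+:4](C)([CH2:7][C:9](OC(F)(F)F)=[CH2:3])[O-:1]>>C[N:4](C)[O:1][CH2:3][C:9](OC(F)(F)F)=[CH2:7]`: N4 carries two methyl groups, the oxide oxygen O1 and the methylene carbon C7, and it bears the positive formal charge, while O1 bears the negative one. As drawn, from left to right, this step is a [2,3]-Meisenheimer rearrangement of an allylic amine oxide. What stands next to the reacting atoms on the carbon side? C7 is joined to C9, and C9 carries a trifluoromethoxy group through its oxygen and a double bond to the terminal methylene C3. Can you trace the reacting atoms? They make a chain of five atoms, running from O1 through N4, C7 and C9 to C3. Which bonds change between the ends of that chain? C3-O1 forms, and C7-N4 breaks. C3-C9 drops to a single bond, and C9-C7 rises to a double bond. What is new in `[CH2:7]=[C:9]([CH2:3][O:1][N:4](C)C)OC(F)(F)F`? A single bond joins C3 to O1, C7 is now the terminal methylene on C9, and N4 and O1 carry no formal charge. Counted from the reactant at its lowest located minimum: electronic energies, gas phase, geometries from B3LYP-D3(BJ)/def2-SVP throughout. From M06-2X/def2-TZVP to ωB97M-V/def2-TZVP this step's barrier goes from 22.9 kcal/mol to 20.9 kcal/mol: by -2.0 kcal/mol. Computed alike, 91 steps of its class show a median move of -1.5 kcal/mol; eight of ten are found in the span from -1.9 kcal/mol to +0.1 kcal/mol: this step lies under the lower end of that span. A median move of -1.5 kcal/mol is less than the scatter around it: the allowance counts for more than the median; for a next step computed alike expect the barrier at ωB97M-V/def2-TZVP within 1.6 kcal/mol of its barrier at M06-2X/def2-TZVP plus the class's median: eight of ten or more of the steps counted came within the allowance. Left as they are, this step's two barriers are 2.0 kcal/mol apart; the sum comes to 21.4 kcal/mol with the median, 0.5 kcal/mol away: within the allowance; that allowance is the span's longer side from the median: a step can lie beyond the end nearer the median and within the allowance. This step does not belong to the 91 steps counted.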